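Let us put the step on the board: `c1ccc([C:1]2=[N:7][C@@H:8](c3ccco3)[CH2:5]2)cc1>>c1ccc([C:1](/[N:7]=[CH:8]\c2ccco2)=[CH2:5])cc1`.

We start with the bonds. C5-C8 breaks. Nothing is joined that was apart. C5-C1 rises to a double bond, N7-C8 rises to a double bond, and C1-N7 drops to a single bond. The reactant as drawn holds a four-membered ring. Going round it, C1 carries the phenyl group and has its double bond to N7, N7 is singly bonded to C8, C8 carries the furyl group, and the methylene carbon C5 links C8 back to C1. On the right of the arrow, C1 still carries the phenyl group, C8 still carries the furyl group, and C5 is a methylene end.

As drawn, from left to right, this step is a four-electron ring opening of a 1-azetine.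

The saddle point and the minima on both sides of it are optimised at B3LYP-D3(BJ)/def2-SVP, and every other level here is a single point on those structures. How high is the barrier at the level of the optimisation? What does each of the other levels do to that number? And where does the product stand against the reactant at each of them? Energies are given in electronic energy at B3LYP-D3(BJ)/def2-SVP in the gas phase, unless something else is named, and a barrier is counted from the reactant at its lowest located minimum.

We take the shifts before the barriers, and we go through the levels in the order of their names. Going from B3LYP-D3(BJ)/def2-SVP to B3LYP/6-31G(d)//B3LYP-D3(BJ)/def2-SVP, in electronic energy in the gas phase, raises the barrier, counted from the reactant at its lowest located minimum, by 1.9 kcal/mol. Then comes a different functional on the same basis set: going from B3LYP-D3(BJ)/def2-SVP to PBE0-D3(BJ)/def2-SVP//B3LYP-D3(BJ)/def2-SVP, in electronic energy in the gas phase, raises the barrier, counted from the reactant at its lowest located minimum, by 3.9 kcal/mol. A third functional remains, on two basis sets of its own. Going from B3LYP-D3(BJ)/def2-SVP to ωB97X-D/6-311+G(d,p)//B3LYP-D3(BJ)/def2-SVP, in electronic energy in the gas phase, raises the barrier, counted from the reactant at its lowest located minimum, by 6.4 kcal/mol. And with the other basis set, going from B3LYP-D3(BJ)/def2-SVP to ωB97X-D/def2-TZVP//B3LYP-D3(BJ)/def2-SVP, in electronic energy in the gas phase, raises the barrier, counted from the reactant at its lowest located minimum, by 6.2 kcal/mol.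

Now the heights themselves, with the level of the optimisation at the head of the row. With the saddle point and the minima on both sides kept as optimised at B3LYP-D3(BJ)/def2-SVP, the barrier in electronic energy above the reactant at its lowest located minimum in the gas phase comes to 34.5 kcal/mol at B3LYP-D3(BJ)/def2-SVP, 36.4 kcal/mol at B3LYP/6-31G(d), 38.4 kcal/mol at PBE0-D3(BJ)/def2-SVP, 40.8 kcal/mol at ωB97X-D/6-311+G(d,p) and 40.7 kcal/mol at ωB97X-D/def2-TZVP.

That leaves the two ends of the step, the four-membered ring on the left and the open chain on the right. We write the energies in the same order of levels. The calculation gives a reaction energy of -5.7 kcal/mol in electronic energy between the separate, relaxed molecules of the two sides at B3LYP-D3(BJ)/def2-SVP in the gas phase. Beside it we write a reaction energy of -2.5 kcal/mol in electronic energy between the separate, relaxed molecules of the two sides at B3LYP/6-31G(d)//B3LYP-D3(BJ)/def2-SVP in the gas phase. For the second functional the board carries a reaction energy of 0.2 kcal/mol in electronic energy between the separate, relaxed molecules of the two sides at PBE0-D3(BJ)/def2-SVP//B3LYP-D3(BJ)/def2-SVP in the gas phase. The third functional brings a reaction energy of 0.7 kcal/mol in electronic energy between the separate, relaxed molecules of the two sides at ωB97X-D/6-311+G(d,p)//B3LYP-D3(BJ)/def2-SVP in the gas phase. The row closes with a reaction energy of 0.0 kcal/mol in electronic energy between the separate, relaxed molecules of the two sides at ωB97X-D/def2-TZVP//B3LYP-D3(BJ)/def2-SVP in the gas phase.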